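The reactant end of the path holds two molecules, the diazo compound `C[C:7](C)=[N+:4]=[N-:9]` and the alkyne `C[C:3]#[C:5]c1ccccn1`. The reaction as drawn is `C[C:7](C)=[N+:4]=[N-:9].C[C:3]#[C:5]c1ccccn1>>C[C:7]1(C)[N:4]=[N:9][C:3](C)=[C:5]1c1ccccn1`. As drawn, from left to right, this step is a 1,3-dipolar cycloaddition of a diazo compound to an alkyne.

In the diazo compound, C7 carries two methyl groups and a double bond to N4; N4 bears the formal positive charge and is doubly bonded to the terminal N9, which bears the formal negative charge. In the alkyne, C3 and C5 share a triple bond; C3 carries a methyl group, and C5 carries a pyridine ring through the ring carbon next to the ring nitrogen. The product `C[C:7]1(C)[N:4]=[N:9][C:3](C)=[C:5]1c1ccccn1` holds a five-membered ring with two nitrogen atoms in it and carries no formal charges. Two bonds form, C7-C5 and N9-C3. The drawing thus pairs C7 with C5 and N9 with C3, which places the carbon bearing the pyridine ring next to the carbon bearing the two methyl groups. C7-N4 drops to a single bond, and C5-C3 drops to a double bond. N4-N9 is drawn double on both sides of the arrow. In the drawn product, C7 has four neighbours, all joined by single bonds.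

The calculation follows these atoms along the path from the reactant end to the product end. Energies are given in electronic energy at B3LYP-D3(BJ)/def2-SVP in the gas phase and a barrier is counted from the complex of the two partners, unless something else is named. By bond order is meant the Wiberg bond order in the IAO basis.

The atom pairs to look at are C7 with C5 and N9 with C3. 1% into the stretch of the path in which the bonds change, the electronic energy at B3LYP-D3(BJ)/def2-SVP in the gas phase stands at 10.7 kcal/mol above the complex of the two partners; C7-C5 is 2.72 Å long (bond order 0.05), N9-C3 is 2.64 Å long (0.06).

Where on the path does the transition state lie? The transition state is reached at 33% of the stretch of the path in which the bonds change. How high does it stand? The calculation puts the step at a barrier that comes to 16.3 kcal/mol in electronic energy above the complex of the two partners at B3LYP-D3(BJ)/def2-SVP in the gas phase. Beside it stands a barrier that comes to 17.2 kcal/mol in electronic energy above the complex of the two partners at ωB97M-V/def2-TZVP//B3LYP-D3(BJ)/def2-SVP in the gas phase. How far have the two forming bonds come at the transition state? At the transition state the two forming bonds stand, on average, at 24% of their change in bond order; under 40% counts as early and over 60% as late, so it is early; the per cent of the stretch measures something else, the place on the way. The path has a single stage.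

The atoms to look at once more are C7 and C5, and N9 and C3, the pairs that are bonded in the drawn ring. 99% into the stretch of the path in which the bonds change, the electronic energy at B3LYP-D3(BJ)/def2-SVP in the gas phase stands at 36.8 kcal/mol below the complex of the two partners; C7-C5 is 1.62 Å long (bond order 0.94), N9-C3 is 1.51 Å long (1.02). The point at 99% of that stretch is not the path's end: its energy stands 13.3 kcal/mol above the minimum at the product end of the path. For the step as a whole, the calculation gives a reaction energy of -50.1 kcal/mol in electronic energy between the minima at the two ends of the path at B3LYP-D3(BJ)/def2-SVP in the gas phase.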